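What happens in `C[C@:1]([N+](=O)[O-])([CH2:4][CH:2]=[CH2:8])[CH:6]=[CH2:3]>>C/[C:1]([N+](=O)[O-])=[CH:6]\[CH2:3][CH2:8][CH:2]=[CH2:4]`, which bonds change, and how high is the barrier?

At the saddle point the reacting atoms form a ring of six atoms, C8, C2, C4, C1, C6 and C3, and its shape is a boat. Let us see where those atoms come from, taking the reactant atom by atom. The reactant is an open chain with a branch point at C1, a carbon that carries four different groups: a methyl group, a nitro group, a vinyl group made of C6 and C3, and an allyl group made of C4, C2 and C8. Now read along the carbons from one end. C8 is double-bonded to C2, C2 is joined to C4, C4 is joined to C1, C1 is joined to C6, and C6 is double-bonded to C3. That gives a run of six carbons with a double bond at each end and the single bond C4-C1 in the middle. The two terminal methylene carbons are C8 and C3, and the product shows them joined.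

So C8-C3 forms, and C4-C1 breaks. The allyl group thereby leaves the branch carbon at one end and is tied to the vinyl group at the other. The double bonds then have to move: C2-C4 rises to a double bond and C1-C6 rises to a double bond, while C8-C2 drops to a single bond and C6-C3 drops to a single bond. Count them on the drawings: the reactant has two carbon-carbon double bonds and the product has two, at new positions. C1 still carries its methyl and nitro groups, now on a carbon of a double bond, and C4 ends as a terminal methylene. None of the bonds inside the nitro group changes.

Now for the height of the pass.

Energies are electronic, at B3LYP-D3(BJ)/def2-SVP; the barrier is counted from the minimum at the reactant end of the path; each number in a solvent rests on single points at the gas-phase geometries and is set against the gas phase; 0.5 kcal/mol or less counts as about the same.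

The calculation gives this shift of bonds a barrier of 35.8 kcal/mol in the gas phase.

Acetonitrile lowers the barrier by 1.5 kcal/mol in the conductor-like model and lowers it by 1.5 kcal/mol in SMD.

Toluene lowers the barrier by 0.7 kcal/mol in the conductor-like model and lowers it by 0.8 kcal/mol in SMD.

In the conductor-like model the barrier comes out 0.8 kcal/mol lower in acetonitrile than in toluene.

The nitro group stands on C1, one of the reacting atoms.

The charges are IAO charges.

The labelled atoms are the chain carbons as drawn: C1 bears the methyl and nitro groups, C6 and C3 are the vinyl carbons of the reactant, C4, C2 and C8 are its allyl carbons, and at them C8-C3 forms, C4-C1 breaks, C2-C4 rises to a double bond, C1-C6 rises to a double bond, C8-C2 drops to a single bond and C6-C3 drops to a single bond.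

At the transition state the labelled atoms bear about as much charge, signs aside, as at the reactant end of the path.

Take 100 steps computed alike whose labelled atoms bear about as much charge, signs aside, at the transition state: acetonitrile in the conductor-like model lowers the barrier in 51 of them, leaves it about the same in 33 and raises it in 16; this step is among the 51 with the lower barrier; in SMD acetonitrile lowers this step's barrier. On the same geometries the more reliable ωB97M-V/def2-TZVP gives this step a gas-phase barrier of 45.1 kcal/mol.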